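In `CCOC(=O)[C:4]1=[CH:8][C@@H:5]([SiH3:9])[CH:7]=[CH:2]1>>CCOC(=O)[C:4]1=[CH:2][C@H:7]([SiH3:9])[CH:5]=[CH:8]1`, the bond to be made is Si9-C7 and the bond to be broken is Si9-C5. As drawn, from left to right, this step is a [1,5]-sigmatropic shift of a silyl group around a cyclopentadiene ring. The reactant `CCOC(=O)[C:4]1=[CH:8][C@@H:5]([SiH3:9])[CH:7]=[CH:2]1` has a ring of five carbon atoms, read round as C4, C8, C5, C7, C2 and back to C4. Its two ring double bonds are C4-C8 and C7-C2, and the single bond C2-C4 joins them. C5 is the one saturated ring carbon: it bears one hydrogen and the silyl group, whose silicon is Si9, and it links C8 to C7. As drawn, C5 is a stereocentre. C4 carries the ethyl ester group, attached through the carbonyl carbon, and has no hydrogen, whereas C8, C7 and C2 each bear one hydrogen. Of the two ring neighbours of C5, C8 is bonded to the ester-bearing C4 and C7 is not. The new bond to silicon therefore forms at a ring atom directly bonded to the old site, and the three hydrogens on Si9 stay on it. The ring bonds change in the same step: C5-C8 rises to a double bond, C2-C4 rises to a double bond, C7-C2 drops to a single bond, and C4-C8 drops to a single bond. The product `CCOC(=O)[C:4]1=[CH:2][C@H:7]([SiH3:9])[CH:5]=[CH:8]1` has C2-C4 and C5-C8 as its new ring double bonds. C7 is now the saturated ring carbon and the stereocentre, bearing one hydrogen and the silyl group, while C5 bears one hydrogen and C4 keeps the ester group. Both barriers are electronic energies in the gas phase, counted from the reactant at its lowest located minimum, on geometries from B3LYP-D3(BJ)/def2-SVP. 11.1 kcal/mol at M06-2X/def2-TZVP, 12.2 kcal/mol at ωB97M-V/def2-TZVP: this step's barrier moves by +1.1 kcal/mol between the two. In its class, 212 steps computed alike, the same change comes to +1.0 kcal/mol in the median and to between +0.7 kcal/mol and +1.1 kcal/mol in eight of ten: this step lies at the upper edge of that span. What to allow for on a next step of this class computed alike: 0.3 kcal/mol around the barrier at M06-2X/def2-TZVP with the class's median added, as in eight of ten or more of these steps. This step's own sum, 12.1 kcal/mol, misses its barrier at ωB97M-V/def2-TZVP by 0.1 kcal/mol: within the allowance.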